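`CC(=O)c1ccc([C:3]#[N+:4][CH-:2]/[CH:7]=[CH:6]/C)cc1`

Question: how high is the barrier of the step below, and how far does that number differ among three levels of theory applied to one set of geometries?

Answer. Start at the reacting atoms. C3 carries a benzene ring with an acetyl group in the para position, and it is triply bonded to N4, which bears a formal plus charge. N4 is joined to C2, which bears a formal minus charge and one hydrogen. C2 is bonded to C7, C7 and C6 share a carbon-carbon double bond, and C6 bears a methyl group. The step as drawn is `CC(=O)c1ccc([C:3]#[N+:4][CH-:2]/[CH:7]=[CH:6]/C)cc1>>CC(=O)c1ccc([C:3]2=[N:4][CH:2]=[CH:7][C@H:6]2C)cc1`.

The two ends of this five-atom chain are C3 and C6. C3-C6 forms, and the chain becomes a ring. C3-N4 is drawn triple on the left and double on the right, C2-C7 rises to a double bond, and C7-C6 drops to a single bond. The formal charges are gone on the right. The product is a five-membered ring with one nitrogen atom in it, and the methyl group and the benzene ring stand on neighbouring ring atoms.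

As drawn, from left to right, this step is a 1,5-electrocyclisation of a C-vinyl nitrile ylide.

The saddle point and the minima on both sides were optimised at B3LYP-D3(BJ)/def2-SVP, and B3LYP-D3(BJ)/def2-TZVP and PBE0-D3(BJ)/def2-TZVP are single points on those geometries. What does going from the geometry's own level to each of the other two do to the barrier, and how high is the barrier at each of the three?

What follows is electronic energy at B3LYP-D3(BJ)/def2-SVP in the gas phase, with each barrier counted from the reactant at its lowest located minimum, wherever nothing else is named.

Take the basis set of the same named functional to begin with: with B3LYP-D3(BJ)/def2-SVP as the reference, B3LYP-D3(BJ)/def2-TZVP//B3LYP-D3(BJ)/def2-SVP moves the barrier, counted from the reactant at its lowest located minimum, by no more than 0.4 kcal/mol, in electronic energy in the gas phase: the two values count as about the same. Next comes the remaining level: with B3LYP-D3(BJ)/def2-SVP as the reference, PBE0-D3(BJ)/def2-TZVP//B3LYP-D3(BJ)/def2-SVP gives a barrier, counted from the reactant at its lowest located minimum, that is 1.4 kcal/mol lower, in electronic energy in the gas phase.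

Now the barriers themselves: level after level on the same structures (the saddle point and the minima on both sides, from B3LYP-D3(BJ)/def2-SVP), the barrier in electronic energy above the reactant at its lowest located minimum in the gas phase reads 12.0 kcal/mol at B3LYP-D3(BJ)/def2-SVP, 11.6 kcal/mol at B3LYP-D3(BJ)/def2-TZVP and 10.6 kcal/mol at PBE0-D3(BJ)/def2-TZVP.

What lies between the two ends of the path? The calculation arrives at a reaction energy of -39.8 kcal/mol at B3LYP-D3(BJ)/def2-SVP in the gas phase, in electronic energy, between the reactant and the product, each at its lowest located minimum. Next stands a reaction energy of -38.5 kcal/mol at B3LYP-D3(BJ)/def2-TZVP//B3LYP-D3(BJ)/def2-SVP in the gas phase, in electronic energy, between the reactant and the product, each at its lowest located minimum. The remaining single point carries a reaction energy of -45.3 kcal/mol at PBE0-D3(BJ)/def2-TZVP//B3LYP-D3(BJ)/def2-SVP in the gas phase, in electronic energy, between the reactant and the product, each at its lowest located minimum.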